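Take the step as drawn, `COC(=O)c1ccc([N+:7]([CH-:8][CH:2]=[CH2:3])=[CH2:6])cc1>>COC(=O)c1ccc([N:7]2[CH:8]=[CH:2][CH2:3][CH2:6]2)cc1`, and look at what sits around the reacting atoms: N7 carries a benzene ring with an ester group at the para position, C6 is a methylene end on N7, and C3 is the methylene end of a vinyl group whose other carbon, C2, is bonded to C8. The step drawn here, read from left to right, is a 1,5-electrocyclisation of a C-vinyl azomethine ylide. What is the reactant, then? You have an open chain of five heavy atoms, C6, N7, C8, C2 and C3, with the aryl group on the nitrogen. N7 bears the formal plus charge and a double bond to C6. C8, its other chain neighbour, bears the formal minus charge and one hydrogen. C2 and C3 are joined by a double bond. What is the product? It is a neutral five-membered ring with N7 as its one nitrogen, and the aryl group is on that nitrogen. Which bond is new? C6-C3 forms, and it closes the ring between the two methylene ends. Which bond is gone? None is: no atom leaves its partner, and the remaining changes are changes of order. N7-C6 drops to a single bond, C2-C3 drops to a single bond, and C8-C2 rises to a double bond. On the product side, C3 and C6 are ring methylene carbons, while C8 and C2 are the two alkene carbons, each with one hydrogen, and C8 is bonded directly to N7. The comparison is of electronic energies in the gas phase; the geometries come from B3LYP-D3(BJ)/def2-SVP and stay the same at both levels; each reaction energy is taken between the reactant and the product, each at its lowest located minimum. From M06-2X/def2-TZVP to ωB97M-V/def2-TZVP this step's reaction energy goes from -48.7 kcal/mol to -51.2 kcal/mol: the reaction energy shifts by -2.5 kcal/mol. Over 124 counted steps of this class, the same change of level shifts the reaction energy by -3.5 kcal/mol in the median, by -4.4 kcal/mol to -2.1 kcal/mol in eight of ten; among those counted, this step lies inside that span. Given a further step of the class, its reaction energy at M06-2X/def2-TZVP less 3.5 kcal/mol stands for the one at ωB97M-V/def2-TZVP; the margin is 1.4 kcal/mol, as far as that span reaches from the median; the margin tells how well the one level can stand in for the other in this class, not how accurate either is. Worked on this step, -48.7 kcal/mol less 3.5 kcal/mol makes -52.2 kcal/mol; the calculation at ωB97M-V/def2-TZVP has -51.2 kcal/mol, a gap of 1.0 kcal/mol, inside the margin.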